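How high is the barrier to turning the amide on this ring? `[CH2:5](Cl)[C:7]([NH:3][c:6]1c([nH]c(n([cH:1]1)COC(CO)CO)=O)=O)=[O:4]` N3 bears H3, ring carbon C6 and the carbonyl carbon C7, and C7 bears O4 and the chloromethyl carbon C5; the moving part is C7-N3. The step is a rotation about the bond from carbon to nitrogen in an N-aryl amide. Ring carbon C1 stands next to C6, and the other ring neighbour of C6 carries a carbonyl oxygen. A neural network potential named OrbMol v2 yielded both geometries and energies.

The forecast came first, made from a note on the starting form, the drawing and the kind of step, with no number to hand. The forecaster read the start as the usual trans secondary amide, a deep minimum held by contacts from the hydrogen on C1 to O4 and from H3 to the neighbouring ring carbonyl oxygen and the chlorine, with the ring almost coplanar with the amide. At the saddle point the forecaster pictured the amide turned roughly perpendicular, with the lone pair of N3 leaving the carbonyl, N3 pyramidalised and C7-N3 stretched as its partial double bond was lost. An aryl group seemed to lower the barrier of a simple secondary amide, as the lone pair was already shared with the ring. Against that, the ring was electron-poor (the forecaster was mistaken to count this toward a higher barrier, as in itself it strengthens a ring's pull on the lone pair) and was taken to pull less strongly than its conjugation suggested, while the chloroacetyl carbonyl was a stronger acceptor, and the contacts lost on twisting added further height. In the final form the ring had to twist out of plane beside the chloromethyl group, giving up the contacts to O4 and to the chlorine while perhaps keeping that to the ring carbonyl. That form was therefore placed somewhat above the usual cis penalty.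

The side of O4 is held by C6 in the starting form and by H3 in the final form. OrbMol v2 was built to copy ωB97M-V/def2-TZVPD. In the starting form the torsion O4-C7-N3-H3 is about 180°, at the top of the barrier 57°, in the final form about 15°. Barriers count from the first minimum, in gas-phase electronic energy. The calculation yields a 21.5 kcal/mol barrier. The path was traced from one starting conformer. The guess of 17.0 kcal/mol for the barrier turned out 4.5 kcal/mol too low. Counted from the start, the final form is 8.9 kcal/mol higher. The final form faces a return barrier of 12.6 kcal/mol. For end minus start the forecast was 5.0 kcal/mol, 3.9 kcal/mol too low. In the starting form C7-N3 is 1.35 Å, at the top of the barrier 1.44 Å, in the final form 1.38 Å. For the axis at the saddle point the forecast came to 1.43 Å, 0.01 Å too short. The dihedral angle O4-C7-N3-C6 is about 0° in the starting form, -67° at the top of the barrier and about 170° in the final form. At the top of the barrier C6 and H3 straddle the carbonyl plane and lean toward O4. The total of the bond angles around N3 is 360° in the starting form, about 335° at the top of the barrier and 355° in the final form. Just one of the two paths over the top was computed. The group joined through C7-C5 turns as well. C7-C5 reads 1.51 Å at the top of the barrier, against 1.52 Å in the starting form and 1.52 Å in the final form. N3-C6 turns as well on the way. The twist about N3-C6 (zero when flat) goes from about 5° in the starting form to about 40° at the top of the barrier and to about 75° in the final form.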